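The question is what path the rearrangement `C[C:8](N)([C:7](=O)O)[C:2](C)(C)[OH:5]>>C[C:8](N)([OH:5])[C:2](C)(C)[C:7](=O)O` takes and how high its barrier is. As drawn, C8 bears a methyl group, an amino group and the carboxyl group, whose carbon is C7. Its neighbour C2 bears two methyl groups and the hydroxyl group, whose oxygen is O5. The bond between C8 and C2 stands on both sides of the drawing and is not among the bonds that change. On the product side C8 bears the methyl group, the amino group and the hydroxyl group, while C2 bears its two methyl groups and the carboxyl group. The hydroxyl and carboxyl groups have traded places across the bond that joins the two carbons. C8-C7 breaks and C2-O5 breaks, while C2-C7 forms and C8-O5 forms. The reacting atoms C2, C7, C8 and O5 form a ring of four atoms at the transition state.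

The forecaster reasoned that two bonds must be broken while the backbone stayed intact. It reasoned that the migrating groups would have to pass through partly bonded arrangements. To the forecaster the amino group on C8 would be an excellent donor toward a carbon growing electron-poor. Positive character at C8 should spread onto the nitrogen as C8-C7 stretched. The forecaster concluded that loss of the carboxyl group from C8 would be the cheapest opening motion. It reasoned that the carboxyl carbon would slide toward C2 and bridge the two carbons. The hydroxyl oxygen was expected to bridge easily through its lone pairs. The forecaster thought that O5 would lean toward C8 once that carbon had become electron-poor. C2 would take up the carboxyl group during that transfer. The forecaster inferred that C8-C7 would be the earliest bond to change and that C8-O5 would form later. The forecaster expected a central transition state with both migrations partway done. It pictured a plateau behind the saddle where the oxygen transfer would finish. The forecaster concluded that the path would run in two stages through one transition state. The forecaster guessed a value for the barrier from this reasoning.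

Now to the path itself, from the reactant end to the product end. Barriers are counted from the minimum at the reactant end of the path; unless something else is named they are given in electronic energy, in the gas phase, at B3LYP-D3(BJ)/def2-SVP. By bond order is meant the Wiberg bond order in the IAO basis, by charge the IAO charge. Take a point on the climb and read the distances and bond orders of all four changing bonds, the two that break and the two that form. At 23% of the stretch of the path in which the bonds change the electronic energy at B3LYP-D3(BJ)/def2-SVP in the gas phase is 57.1 kcal/mol above the minimum at the reactant end of the path, with C2-C7 at 2.57 Å (bond order 0.02), C8-O5 at 2.30 Å (0.03), C8-C7 at 2.16 Å (0.54), C2-O5 at 1.61 Å (0.83).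

Where does the transition state lie, and what do the four bonds look like there? The transition state comes at 49% of the stretch of the path in which the bonds change. At 49% of the stretch of the path in which the bonds change the electronic energy at B3LYP-D3(BJ)/def2-SVP in the gas phase is 90.7 kcal/mol above the minimum at the reactant end of the path, with C2-C7 at 2.28 Å (bond order 0.27), C8-O5 at 2.14 Å (0.19), C8-C7 at 2.40 Å (0.13), C2-O5 at 1.96 Å (0.35). The blind forecast that the transition state would be central holds: judged by how far the bond changes have come, the transition state is central. At the transition state, C8-O5 is less advanced than C8-C7, and at the transition state, C2-O5 is further along than C8-O5.

How high is that saddle? The climb to the transition state comes out as a 90.7 kcal/mol barrier in electronic energy above the minimum at the reactant end of the path at B3LYP-D3(BJ)/def2-SVP in the gas phase. Right beside it stands a 94.6 kcal/mol barrier in electronic energy above the minimum at the reactant end of the path at ωB97M-V/def2-TZVP//B3LYP-D3(BJ)/def2-SVP in the gas phase. For the height, the blind forecast of 48.0 kcal/mol for the barrier in electronic energy above the minimum at the reactant end of the path at B3LYP-D3(BJ)/def2-SVP in the gas phase lies 42.7 kcal/mol under the calculated value.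

Do the bonds change together or one after the other? As for the sequence, the blind forecast that C8-C7 would change before C8-O5 along the path holds: along the path C8-C7 changes before C8-O5. Along the path C8-C7 changes before C2-C7, and along the path C2-O5 changes before C8-O5. C8-C7 reaches half of its change at 29% of the stretch of the path in which the bonds change, and C8-O5 reaches half of its change at 67% of that stretch. The blind forecast that the path would run in two stages does not hold: the path runs in one stage.

Past the saddle, the contacts to look at are the two new ones, between C2 and C7 and between C8 and O5. At 75% of the stretch of the path in which the bonds change the electronic energy at B3LYP-D3(BJ)/def2-SVP in the gas phase is 60.9 kcal/mol above the minimum at the reactant end of the path, with C2-C7 at 1.93 Å (bond order 0.73), C8-O5 at 1.92 Å (0.58), C8-C7 at 2.56 Å (0.01), C2-O5 at 2.26 Å (0.04). At 75% of that stretch the path is not yet at its end: the energy there lies 61.4 kcal/mol above the minimum at the product end of the path. The calculation gives a -0.5 kcal/mol reaction energy in electronic energy between the minima at the two ends of the path at B3LYP-D3(BJ)/def2-SVP in the gas phase.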